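The reaction `F[C:5]([CH:4]=[CH2:3])=[CH2:8].CC(=O)OC[CH:1]=[O:6]>>CC(=O)OC[C@H:1]1[CH2:3][CH:4]=[C:5](F)[CH2:8][O:6]1` asks for two new bonds, C3-C1 and C8-O6. C3-C1 joins the methylene end C3 of the diene `[CH2:3]=[CH:4][C:5](=[CH2:8])F` to the carbonyl carbon C1 of the heterodienophile `CC(=O)OC[CH:1]=[O:6]`, and C8-O6 joins the methylene end C8 to the carbonyl oxygen O6. C1-O6 drops to a single bond, as do C3-C4 and C5-C8, while C4-C5 rises to a double bond. The product `CC(=O)OC[C@H:1]1[CH2:3][CH:4]=[C:5](F)[CH2:8][O:6]1` is a six-membered ring containing O6, with fluorine on C5 and the acetoxymethyl group on C1. As drawn, from left to right, this step is a hetero-Diels-Alder reaction of a diene with a heterodienophile. The saddle point in question is endo, with acetoxymethyl as the reference group, and its reacting atoms form a ring of six atoms.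

How high does this saddle point stand, and what does that height mean once the kind of energy and the starting point are named? Unless something else is named, barriers are counted from the separated molecules and given in electronic energy, in the gas phase, at ωB97M-V/def2-TZVP//B3LYP-D3(BJ)/def2-SVP. The bare electronic energy yields a barrier that comes to 27.6 kcal/mol above the separated molecules, in electronic energy at ωB97M-V/def2-TZVP//B3LYP-D3(BJ)/def2-SVP in the gas phase. Zero-point energy comes next, with a barrier that comes to 29.5 kcal/mol above the separated molecules, in electronic energy with zero-point energy at ωB97M-V/def2-TZVP//B3LYP-D3(BJ)/def2-SVP in the gas phase. Enthalpy gives a barrier that comes to 28.7 kcal/mol above the separated molecules, in enthalpy at ωB97M-V/def2-TZVP//B3LYP-D3(BJ)/def2-SVP in the gas phase. Free energy gives a barrier that comes to 42.3 kcal/mol above the separated molecules, in free energy (harmonic, 1 atm) at ωB97M-V/def2-TZVP//B3LYP-D3(BJ)/def2-SVP in the gas phase. The treatment of low modes after Grimme gives each vibration an entropy between that of a harmonic oscillator and that of a free rotor, the closer to the rotor the softer the vibration, and leaves zero-point energy and enthalpy harmonic. This treatment yields a barrier that comes to 43.3 kcal/mol above the separated molecules, in free energy (low modes after Grimme, 1 atm) at ωB97M-V/def2-TZVP//B3LYP-D3(BJ)/def2-SVP in the gas phase. Changing the standard state then gives a barrier that comes to 41.4 kcal/mol above the separated molecules, in free energy (low modes after Grimme, 1 M) at ωB97M-V/def2-TZVP//B3LYP-D3(BJ)/def2-SVP in the gas phase.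

From where is the barrier counted? The two partners also form a complex, the minimum at the reactant end of the path, and this minimum can serve as the zero. In the calculation, that zero gives a barrier that comes to 29.0 kcal/mol above the complex of the two partners, in electronic energy at ωB97M-V/def2-TZVP//B3LYP-D3(BJ)/def2-SVP in the gas phase. For free energy, the same complex yields a barrier that comes to 33.1 kcal/mol above the complex of the two partners, in free energy (low modes after Grimme, 1 M) at ωB97M-V/def2-TZVP//B3LYP-D3(BJ)/def2-SVP in the gas phase. Counted from the complex of the two partners the barrier in electronic energy at B3LYP-D3(BJ)/def2-SVP in the gas phase is 2.1 kcal/mol higher than counted from the separated molecules. Keep basis-set superposition in mind: with a double-zeta basis, partners that sit close use each other's basis functions, so the complex and the saddle point both come out a few kcal/mol too low relative to the separated molecules.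

The path shows a reaction energy that comes to -23.2 kcal/mol between the minima at the two ends of the path, in electronic energy at B3LYP-D3(BJ)/def2-SVP in the gas phase. The step shows a reaction energy that comes to -23.8 kcal/mol between the minima at the two ends of the path, in electronic energy at ωB97M-V/def2-TZVP//B3LYP-D3(BJ)/def2-SVP in the gas phase.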